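How do I follow, bond by bond, what this carboxylic acid does to this carbodiimide?

Begin at the reactant end of the path and read the two structures as drawn: `Clc1ccc([N:6]=[C:7]=[N:2]c2ccc(Cl)cc2)cc1.[O:4]=[CH:9][OH:8]>>Clc1ccc([NH:6]/[C:7](=[N:2]/c2ccc(Cl)cc2)[O:4][CH:9]=[O:8])cc1`. The step drawn here, read from left to right, is an addition of a carboxylic acid to a carbodiimide over a ring of six, giving the O-acylisourea. In the carbodiimide, C7 is the central carbon, with a double bond to N6 and a double bond to N2, and each of these two nitrogens carries a chlorophenyl ring. In the acid, C9 holds O4 by a double bond and O8 by a single bond, and H8 sits on O8.

Now compare the two sides of the arrow. H8 leaves O8 and ends up on N6, so O8-H8 breaks and N6-H8 forms. O4 ends up on C7, so C7-O4 forms as well. That makes two bonds that form and one that breaks. As drawn, N6-C7 drops to a single bond, O4-C9 drops to a single bond and C9-O8 rises to a double bond.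

Now walk along the path. For the numbers that come, the level is B3LYP-D3(BJ)/def2-SVP in the gas phase, the energies are given in electronic energy and a barrier is counted from the complex of the two partners, unless something else is named. As for the bonds, the bond orders are of Wiberg's kind, in the IAO basis.

Keep your eye on H8 between O8 and N6, and on the pair O4 and C7. 24% of the way along the stretch of the path in which the bonds change, the electronic energy at B3LYP-D3(BJ)/def2-SVP in the gas phase lies 8.4 kcal/mol above the complex of the two partners; N6-H8 measures 1.57 Å (bond order 0.20), C7-O4 measures 2.33 Å (0.06), O8-H8 measures 1.02 Å (0.65).

Where does the transition state lie? The transition state lies at 48% of the stretch of the path in which the bonds change. The climb to it comes out as a barrier of 15.5 kcal/mol at B3LYP-D3(BJ)/def2-SVP in the gas phase, in electronic energy, above the complex of the two partners. Computed at a second level, the same climb is a barrier of 17.9 kcal/mol at ωB97M-V/def2-TZVP//B3LYP-D3(BJ)/def2-SVP in the gas phase, in electronic energy, above the complex of the two partners.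

Which of the two new bonds has come further there? N6-H8 is further along than C7-O4 at the transition state.

Do the bonds change together or one after the other? Along the path N6-H8 and O8-H8 change together, and along the path N6-H8 changes before C7-O4. The path has a single stage.

Now look once more at the former H8 on N6 and at O4 on C7. 100% of the way along the stretch of the path in which the bonds change, the electronic energy at B3LYP-D3(BJ)/def2-SVP in the gas phase lies 0.0 kcal/mol above the complex of the two partners; N6-H8 measures 1.02 Å (bond order 0.80), C7-O4 measures 1.46 Å (0.85), O8-H8 measures 1.70 Å (0.09). The path goes on beyond the point at 100% of that stretch: the energy there is still 4.8 kcal/mol above the minimum at the product end of the path. The calculation gives a reaction energy of -4.8 kcal/mol at B3LYP-D3(BJ)/def2-SVP in the gas phase, in electronic energy, between the minima at the two ends of the path.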